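`N#Cc1cccc(-[n:1]2[n:3][n:2][c:6](-c3ccccc3)[n:8]2)c1`

Start with the groups, which you can read straight off the drawing: a phenyl group sits on C6, and a benzene ring with a cyano group meta to the ring nitrogen sits on N1. Both stand on one five-membered ring of four nitrogens and one carbon, in the reaction as drawn: `N#Cc1cccc(-[n:1]2[n:3][n:2][c:6](-c3ccccc3)[n:8]2)c1>>N#Cc1cccc([N-:1][N+:8]#[C:6]c2ccccc2)c1.[N:3]#[N:2]`. The step drawn here, read from left to right, is a loss of dinitrogen from a 2-substituted tetrazole to a nitrile imine. What is the molecule on the left? It is a neutral tetrazole, its ring running from N1 to N3, N2, C6, N8 and back to N1. And on the right? You have two molecules: the nitrile imine, an open chain N1, N8, C6 with the two aryl groups at its ends, and dinitrogen, made of N3 and N2. Which bonds are gone? C6-N2 breaks, and N1-N3 breaks, and these are the two ring bonds that hold the N3 and N2 pair in the ring. Which bonds are new? Between atoms that were apart on the left, none: the product side joins no new pair. What you see on the right is how two remaining links are drawn: C6-N8 carries a triple bond in the nitrile imine, and N3-N2 a triple bond in dinitrogen. Where do formal charges appear? N1, the nitrogen with the cyano-bearing ring, carries a formal minus charge, and N8 a formal plus charge, a pair that the tetrazole does not have as drawn. The level is B3LYP-D3(BJ)/def2-SVP in the gas phase, for geometries and harmonic frequencies too; in this class one molecule becomes two; each reaction energy is the difference between the separate, relaxed molecules of the two sides: what the product side has, less what the reactant side has. For this step the calculation gives a reaction energy of 18.8 kcal/mol in electronic energy and of 13.8 kcal/mol with zero-point energy: its correction is -5.0 kcal/mol. The correction is a change in zero-point energy, the energy that every vibration keeps even at absolute zero: one molecule ends as two, so some vibrations have turned into free motion, and the product side holds less zero-point energy. Whatever the class, over 8,144 computed steps in which one molecule becomes two, the largest with 24 non-hydrogen atoms, around a median of -3.8 kcal/mol, four in five of the corrections lie from -5.0 kcal/mol to -2.4 kcal/mol; for a step whose class is not counted, that gives: electronic reaction energy less 3.8 kcal/mol, margin 1.4 kcal/mol. In this one class 274 steps are counted: median correction -5.2 kcal/mol, four fifths of them between -5.4 kcal/mol and -4.8 kcal/mol; this step lies inside that range. Knowing the class sharpens the estimate: take 5.2 kcal/mol off the electronic reaction energy of a further step to reach the one with zero-point energy, margin 0.4 kcal/mol, as far as that range reaches from the median; what the margin covers is the correction's spread, not the error of a reaction energy. The coarser rule, worked on this step, gives 15.0 kcal/mol where the calculation has 13.8 kcal/mol: 1.2 kcal/mol apart, inside the coarser rule's margin of 1.4 kcal/mol. The class's rule yields 18.8 kcal/mol less 5.2 kcal/mol, that is 13.6 kcal/mol, and leaves 0.2 kcal/mol to the computed 13.8 kcal/mol: inside the class's margin of 0.4 kcal/mol; the nearer estimate is the class's.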